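Begin with the two molecules as drawn. In `N#Cc1ccc([N:2]=[N+:6]=[N-:8])cc1` the azide chain runs N2, N6, N8: N2 bears the aromatic ring with its cyano group, and N8 stands at the free end of the chain. In `C[C:4]([N+](=O)[O-])=[CH2:3]` the double bond joins C4 and C3. C4 carries a methyl group and the nitro group, and C3 is a methylene end with only hydrogen on it.

Two orientations are open. Each end of the azide takes one alkene carbon, and a ring of five atoms closes in both cases. On the substituted carbon at substituted nitrogen path, N2-C4 and N8-C3 form, and the product is `C[C@:4]1([N+](=O)[O-])[N:2](c2ccc(C#N)cc2)[N:6]=[N:8][CH2:3]1`: the carbon with the nitro group is bonded to the nitrogen with the aromatic ring. On the substituted carbon at terminal nitrogen path, N2-C3 and N8-C4 form, and the product is `C[C@@:4]1([N+](=O)[O-])[N:8]=[N:6][N:2](c2ccc(C#N)cc2)[CH2:3]1`: the carbon with the nitro group is now bonded to N8, and the methylene carbon to N2. On each path N2-N6 drops to a single bond, and the link between C3 and C4 drops to a single bond as well.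

Three things are open. How long are the two forming bonds at each transition state? How high is each barrier? And what do the charges at the two saddle points show?

Take the forming bonds of the path that joins C4 to N2. N2-C4 at the transition state of the substituted carbon at substituted nitrogen path, 2.19 Å, is longer than N8-C3, 1.99 Å.

Then comes the other orientation, where N2 meets the methylene carbon. N2-C3 at the transition state of the substituted carbon at terminal nitrogen path, 2.07 Å, is shorter than N8-C4, 2.20 Å.

Next is the energy needed to reach these two saddle points. Unless something else is named, an energy here is an electronic energy at ωB97M-V/def2-TZVP on geometries from B3LYP-D3(BJ)/def2-SVP in the gas phase, and a barrier is counted from the separated molecules. For this pair of paths, the barrier in electronic energy above the separated molecules at ωB97M-V/def2-TZVP//B3LYP-D3(BJ)/def2-SVP in the gas phase on the substituted carbon at substituted nitrogen path, 18.1 kcal/mol, and that on the substituted carbon at terminal nitrogen path, 17.9 kcal/mol, are about the same.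

Does the gap between the two barriers separate the paths? The barrier in electronic energy above the separated molecules at ωB97M-V/def2-TZVP//B3LYP-D3(BJ)/def2-SVP in the gas phase of the substituted carbon at terminal nitrogen path and that of the substituted carbon at substituted nitrogen path lie 0.2 kcal/mol apart, which counts as about the same. On the question of the two orientations, the substituted carbon at terminal nitrogen path and the substituted carbon at substituted nitrogen path lie too close to name a winner.

What of the two ring products? The reaction energy in electronic energy between the separate, relaxed molecules of the two sides at ωB97M-V/def2-TZVP//B3LYP-D3(BJ)/def2-SVP in the gas phase on the substituted carbon at substituted nitrogen path, -29.8 kcal/mol, and that on the substituted carbon at terminal nitrogen path, -29.7 kcal/mol, are about the same.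

Now the saddle points themselves, beginning with the charges on the two ends of the azide. By bond order is meant the Wiberg bond order in the IAO basis, by charge the IAO charge, at B3LYP-D3(BJ)/def2-SVP. Take the nitrogen with the aromatic ring: the charge on N2 at the transition state of the substituted carbon at substituted nitrogen path, -0.18 e, is more negative than that at the transition state of the substituted carbon at terminal nitrogen path, -0.15 e. Now the free end of the chain: the charge on N8 at the transition state of the substituted carbon at substituted nitrogen path, -0.12 e, and that at the transition state of the substituted carbon at terminal nitrogen path, -0.12 e, are about the same.

The alkene carbons carry charges too. The calculation has a charge of 0.08 e on C4 at the transition state of the substituted carbon at substituted nitrogen path and a charge of -0.27 e on C3. The other saddle point has a charge of 0.04 e on C4 at the transition state of the substituted carbon at terminal nitrogen path and a charge of -0.23 e on C3.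

Where on the way from the separated molecules to the ring do the two saddle points stand? The transition state is early in both paths.

How do the two barriers look at the level used for the geometries? The barrier in electronic energy above the separated molecules at B3LYP-D3(BJ)/def2-SVP in the gas phase on the substituted carbon at substituted nitrogen path, 11.2 kcal/mol, is lower than that on the substituted carbon at terminal nitrogen path, 12.4 kcal/mol.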